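I start from the drawing: `[O:8]=[C:1]=[CH2:9].CN(C)[C:6](=O)[NH:5]N>>CN(C)[C:6](=O)[CH2:9][C:1](=[O:8])[NH:5]N`. Partner A is `CN(C)[C:6](=O)[NH:5]N`, which bears N5 and C6, and partner B is `[CH2:9]=[C:1]=[O:8]`, which bears C1, O8 and C9. The forecaster thought right away of an insertion of partner B into the N5-C6 bond of partner A.

I check the drawing now. In partner A, N5 is bonded to C6 and to a second nitrogen. C6 also carries a dimethylamino group and an oxygen. In partner B, C1 stands between O8 and C9. In the drawn product, C9 is bonded to C6 and C1 is bonded to N5. So C9-C6 forms, N5-C1 forms and N5-C6 breaks. That much I can read without any calculation, and I commit to it.

Now the reasoning from the structures. The forecaster pictured C1, N5, C6 and C9 in a four-membered ring at the transition state. It reasoned that a four-centre arrangement of this kind should be costly. The forecaster argued that N5-C6 would be a strong amide-type bond because the lone pair of N5 would be delocalised into the carbonyl at C6. The forecaster assumed that the geometry would force poor orbital alignment.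

The other side of the ledger comes next. The forecaster judged that C1 would be very electrophilic. It thought that N5 would be a reasonable nucleophile. The forecaster concluded that the addition of N5 to C1 should lead the way. It expected a transition state with N5-C1 appreciably formed. It expected N5-C6 to be stretched beyond its resting length as the lone pair turned toward C1. C9-C6 should still be long at that point. The forecaster argued that the dimethylamino group would make C6 a poorer electrophile. It reasoned that this should raise the cost of forming C9-C6. The forecaster judged that the reactive partner B and the costly four-centre geometry would pull against each other in the barrier. It concluded that the transition state would be central, with N5-C6 partly broken and C9-C6 yet to be made.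

Those are the bets. I write them down and open the calculation.

I begin with the motion that carries the atoms across. The calculation assigns it a single imaginary frequency of 504i cm-1. Which bonds move in that mode? Of the stretching of the three forming and breaking bonds in the imaginary mode, C9-C6 makes up 53%. For the bond that breaks, of the stretching of the three forming and breaking bonds in the imaginary mode, N5-C6 makes up 43%. For the bond to C1, of the stretching of the three forming and breaking bonds in the imaginary mode, N5-C1 makes up 5%.

Now the lengths, one bond at a time. For N5-C1 I have N5-C1 measuring 1.36 Å at the product end of the path and N5-C1 measuring 1.53 Å at the transition state. The forecast of 1.58 Å for N5-C1 is 0.05 Å longer than the calculated value and counts as a hit. For the bond that breaks I have N5-C6 measuring 1.38 Å at the reactant end of the path and N5-C6 measuring 1.78 Å at the transition state. The forecast of 1.80 Å for N5-C6 is 0.02 Å longer than the calculated value and counts as a hit. The carbon-carbon bond between the partners shows C9-C6 measuring 1.53 Å at the product end of the path and C9-C6 measuring 2.08 Å at the transition state.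

Lengths are one view of the bonds. I want a second view, and it needs a definition. By bond order is meant the Wiberg bond order in the IAO basis, by charge the IAO charge, at B3LYP-D3(BJ)/def2-SVP. For the three bonds on my list I read a C9-C6 bond order of 0.43 at the transition state, an N5-C1 bond order of 0.81 and an N5-C6 bond order of 0.54. Inside partner B I read a C9-C1 bond order of 1.22 and a C1-O8 bond order of 1.77. How far has each bond come? C9-C6 stands at 45% of its change in bond order; N5-C1 stands at 66% of its change in bond order; N5-C6 stands at 53% of its change in bond order. On average the three forming and breaking bonds stand at 54% of their change in bond order. The blind forecast that the transition state would be central holds: the saddle point is central.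

Which way does charge go between the partners? Partner A has given up 0.21 e of charge at the transition state, and partner B has taken up 0.21 e of charge at the transition state. Two pairings of frontier orbitals are open, so I compare them. The gap from the HOMO of partner A to the LUMO of partner B at B3LYP-D3(BJ)/def2-SVP, 5.3 eV, is smaller than the gap from the HOMO of partner B to the LUMO of partner A at B3LYP-D3(BJ)/def2-SVP, 7.9 eV.

Now I turn to energies, and I fix the convention once. Energies are given in electronic energy at ωB97M-V/def2-TZVP//B3LYP-D3(BJ)/def2-SVP in the gas phase, unless something else is named, and a barrier is counted from the separated molecules. What does the climb cost, split by partner? The 47.1 kcal/mol of electronic energy to distort partner A, the 38.6 kcal/mol of electronic energy to distort partner B and the electronic interaction energy of -54.5 kcal/mol between them add up to the barrier of 31.2 kcal/mol in electronic energy above the separated molecules at B3LYP-D3(BJ)/def2-SVP in the gas phase.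

The barrier itself is my last question. The barrier in electronic energy above the separated molecules in the gas phase, always with the saddle point and the minima on both sides as optimised at B3LYP-D3(BJ)/def2-SVP, comes to 31.2 kcal/mol at B3LYP-D3(BJ)/def2-SVP, 37.4 kcal/mol at M06-2X/def2-TZVP and 36.7 kcal/mol at ωB97M-V/def2-TZVP. The blind forecast of 33.0 kcal/mol for the barrier in electronic energy above the separated molecules at ωB97M-V/def2-TZVP//B3LYP-D3(BJ)/def2-SVP in the gas phase lies 3.7 kcal/mol under the calculated value.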